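In `[H]/N=C(/N)[N@@H+:6]([O-:5])[C:9](N)=O>>[H]/N=C(/N)[NH:6][O:5][C:9](N)=O` the bonds to reckon with are C9-O5, which forms, and N6-C9, which breaks. A class here gathers steps in which the same bonds change; in this step a carbon-oxygen bond forms and a carbon-nitrogen bond breaks; its fellow members are steps that start from one molecule, from a public data set, recomputed here. Of a structure only the changing bonds, and which of them have an atom in common, decide on membership; 10 non-hydrogen atoms is the largest member's size. The starting molecule is neutral overall, yet it carries two formal charges on neighbouring atoms. N6 has four substituents: a hydrogen, the oxygen O5, the carbonyl carbon C9 and the central carbon of a guanidine unit. It bears a formal plus charge and is drawn with a defined configuration. O5 is bonded to N6 alone and bears a formal minus charge, and this pair of atoms makes the molecule an amine oxide. C9 belongs to a carbamoyl group: besides N6, it carries a doubly bonded oxygen and an amino group. The guanidine carbon carries an amino group and an imine nitrogen with its hydrogen. O5 and C9 are both attached to N6 in the starting molecule, and the carbamoyl group passes from that nitrogen to the oxygen on it. In the product, the new C9-O5 bond leaves O5 with two single bonds, to N6 and C9, and no charge. C9 is now a carbamate carbon, and N6 is a neutral nitrogen with three substituents. Geometries from B3LYP-D3(BJ)/def2-SVP; on them electronic energies in the gas phase, barriers from the minimum at the reactant end of the path. Between M06-2X/def2-TZVP and ωB97M-V/def2-TZVP this step's barrier moves by -0.2 kcal/mol: from 21.6 kcal/mol to 21.4 kcal/mol. For that change the class's median is -2.1 kcal/mol over 145 steps computed alike; eight of ten lie between -3.2 kcal/mol and +0.1 kcal/mol; this step lies inside that span. Here the allowance outweighs the class's median move, -2.1 kcal/mol; what carries over to a next step computed alike is the barrier at M06-2X/def2-TZVP plus the class's median, with an allowance of 2.2 kcal/mol, as an estimate of the barrier at ωB97M-V/def2-TZVP: in the class itself that held for eight of ten or more of the steps. Taken as it is, this step's barrier at M06-2X/def2-TZVP misses the one at ωB97M-V/def2-TZVP by 0.2 kcal/mol; once the median is added the distance is 1.9 kcal/mol (the sum: 19.5 kcal/mol): within the allowance; on this step the median added makes the miss larger, not smaller. This step is itself among the 145 steps counted.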